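Take only what the drawing allows: `FC(F)(F)CC[S@H+:2][SiH2-:6]>>FC(F)(F)CC[S:2][SiH3:6]`. On the left, S2 carries a positive formal charge and holds H2, Si6 and a chain of two methylene groups that ends in a trifluoromethyl group. Neither reacting atom bears that group directly. Si6 carries a negative formal charge and two hydrogens of its own. On the right, both formal charges are gone and Si6 carries three hydrogens.

The step drawn here, read from left to right, is a shift of a hydrogen from sulfur to silicon in the Lewis adduct of a silylene with a single thiol molecule, the second half of the insertion into the S-H bond, computed in the gas phase.

The drawing demands two changes: Si6-H2 forms and S2-H2 breaks. Si6 and S2 are already joined, so H2 crosses between neighbours. What can the drawing not tell us? It gives no distances, no measure of how far each bond has come, and no height for the crossing. Each of these has to be asked for separately.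

Where does H2 start? The calculation has an S2-H2 distance of 1.35 Å at the reactant end of the path. And where is it at the top of the path? The optimised structure has lengths of 1.67 Å for Si6-H2 and 1.61 Å for S2-H2 at the transition state. Two distances to two different atoms still leave open how far each bond has travelled, and that calls for a measure of bonding. Bond orders are Wiberg bond orders in the IAO basis and charges are IAO charges, at B3LYP-D3(BJ)/def2-SVP. The transition state has an Si6-H2 bond order of 0.52 at the transition state and an S2-H2 bond order of 0.45. Measured against each bond's own full change, Si6-H2 has made 56% of its change in bond order, and S2-H2 has made 55% of its change in bond order. At the transition state, Si6-H2 and S2-H2 are about equally far along.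

Where, then, does this point lie between the two ends? On average the two forming and breaking bonds stand at 56% of their change in bond order at the transition state, and the transition state is central. Is there any intermediate stage on the way? The path runs in one stage.

The link between Si6 and S2 is drawn single on both sides, and the drawing is silent on its state during the crossing. The calculation reports an Si6-S2 bond order of 0.78 at the transition state.

Which of the two heavy atoms gives up electrons as H2 crosses? Si6 has a charge of -0.07 e on Si6 at the reactant end of the path and a charge of 0.18 e on Si6 at the transition state. S2 has a charge of 0.22 e on S2 at the reactant end of the path and a charge of -0.02 e on S2 at the transition state.

What remains is the height of the crossing and the place where the step ends. The level is ωB97M-V/def2-TZVP//B3LYP-D3(BJ)/def2-SVP in the gas phase, the energies are given in electronic energy and a barrier is counted from the reactant at its lowest located minimum, unless something else is named. Reaching the transition state costs an 18.6 kcal/mol barrier at ωB97M-V/def2-TZVP//B3LYP-D3(BJ)/def2-SVP in the gas phase, in electronic energy, above the reactant at its lowest located minimum. The step ends with a reaction energy of -45.4 kcal/mol at ωB97M-V/def2-TZVP//B3LYP-D3(BJ)/def2-SVP in the gas phase, in electronic energy, between the reactant and the product, each at its lowest located minimum.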